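`CC(C)(C)[C:6]1=[CH:7][CH2:3]O[CH2:9]1>>CC(C)(C)[c:6]1[cH:7][cH:3]o[cH:9]1.[H][H]`

`Cl[C:6]1=[CH:7][CH2:3]O[CH2:9]1>>Cl[c:6]1[cH:7][cH:3]o[cH:9]1.[H][H]`

Taken from left to right as drawn, the one reaction is a loss of dihydrogen from a five-membered ring (a 1,4-elimination across the ring) and so is the other.

A single change separates the two structures: the tert-butyl member carries a tert-butyl group on C6, and the chloro member carries a chlorine atom there. The left-hand side of each reaction is one molecule, a dihydrofuran ring whose two saturated carbons are C3 and C9. The right-hand side is two molecules, a furan ring and dihydrogen. In both members the right-hand side has the new bond H3-H9, and H3-C3 and C9-H9 are gone. Within the ring, C3-C7 and C6-C9 gain double-bond character, and C7-C6 drops to a single bond. The changed group stands on C6 on both sides of each reaction. C6 is itself an atom of C7-C6 and C6-C9. It is next to C9, which loses H9, and C7 lies between it and C3, which loses H3.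

What is compared throughout is the reaction energy at B3LYP-D3(BJ)/def2-SVP in the gas phase; a reaction energy is, for both members, the difference between the separate, relaxed molecules of the two sides, left-hand side subtracted from right-hand side; structures are not part of the comparison: reactants and products are those of B3LYP-D3(BJ)/def2-SVP, and so are the harmonic frequencies; which member has the lower, that is the more negative, reaction energy is said only for differences above 1.0 kcal/mol; zero-point correction means adding, for each molecule, the energy that its harmonic vibrations keep at absolute zero.

In electronic energy, 13.1 kcal/mol is computed as the reaction energy of the tert-butyl member, 15.1 kcal/mol as that of the chloro member, so that the tert-butyl member lies 2.0 kcal/mol lower.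

The reaction energies in the zero-point-corrected energy are 5.4 kcal/mol (the tert-butyl member) and 7.4 kcal/mol (the chloro member): a difference of 2.0 kcal/mol, and the tert-butyl member lies lower.

Run the chloro member's reaction forwards and the tert-butyl member's backwards, on paper: the energy of that exchange is the chloro member's reaction energy less the tert-butyl member's.

On going from electronic energy to the zero-point-corrected energy the reaction energy of the tert-butyl member shifts by -7.7 kcal/mol, the one of the chloro member by -7.7 kcal/mol; the difference is +2.0 kcal/mol both times: unchanged to the tenth.

Within the class (213 counted pairs from 178 reactions), the median shift of a reaction energy is 7.7 kcal/mol in size, the median change of a difference 0.1 kcal/mol; eight in ten differences change by 0.1 kcal/mol or less; a lower member is named in electronic energy in 88 pairs; in the zero-point-corrected energy that member stays lower in 80, gives way in none, and the call is too close in 8; this pair was itself counted.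

On a further pair from this class, take the difference as it stands in electronic energy and use that value in the zero-point-corrected energy: eight pairs out of ten stay within 0.1 kcal/mol; of the 88 ranked pairs the ranking survives in 80; one reaction energy alone shifts by 7.7 kcal/mol in the median, at least double the 0.1 kcal/mol of a difference; whether the harmonic treatment is right in itself, these counts do not say.

The rule holds exactly here: the difference is the same to the tenth at both settings; in electronic energy as in the zero-point-corrected energy, the lower reaction energy belongs to the tert-butyl member.

How often such an estimate holds was counted on some computed cases of the class; for further cases it may hold less often.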